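Notes on a fork, for later. Both paths start from the same two molecules, `CC(C)OC[C:8]#[CH:9]` and `C[S:1][OH:4]`. In the alkyne, C8 and C9 share a triple bond; C9 is the chain end and carries one hydrogen, while C8 carries the methylene that leads to the ether oxygen and its isopropyl group. In the partner, S1 bears a methyl group and O4, and O4 bears H4. Both paths do the same kind of thing to these atoms: O4-H4 breaks, H4 moves onto one alkyne carbon, S1 bonds to the other, S1-O4 rises to a double bond, and C8-C9 drops to a double bond. S1 keeps its methyl group and O4 in both products. Each path is one reaction step, and the bookkeeping is the same on both: two bonds form, one breaks.

The difference is the pairing. Path one is the sulfur at less substituted carbon path. As drawn it runs `CC(C)OC[C:8]#[CH:9].C[S:1][OH:4]>>CC(C)OC/[CH:8]=[CH:9]/[S@@:1](C)=[O:4]`. Here C9-S1 forms and C8-H4 forms, giving `CC(C)OC/[CH:8]=[CH:9]/[S@@:1](C)=[O:4]`. That leaves C8 with the former H4 and the ether methylene, and C9 with its original hydrogen and S1. Path two is the sulfur at more substituted carbon path. As drawn it runs `CC(C)OC[C:8]#[CH:9].C[S:1][OH:4]>>CC(C)OC[C:8](=[CH2:9])[S@@:1](C)=[O:4]`. Here C8-S1 forms and C9-H4 forms, giving `[CH2:9]=[C:8](COC(C)C)[S@@:1](C)=[O:4]`. S1 now sits on the carbon that already carries the methylene, so C8 ends with no hydrogen at all and C9 ends with two.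

Open questions. How far has each new bond come at each transition state? How high is each barrier? Which path has the lower barrier, and by how much? What do the two alkyne carbons carry in charge at each saddle point?

Bonds next, with one convention: the charges are IAO charges and the bond orders are of Wiberg's kind, in the IAO basis, at B3LYP-D3(BJ)/def2-SVP. Take path one and its two new bonds, C8-H4 and C9-S1. C8-H4 stands at 38% of its change in bond order at the transition state of the sulfur at less substituted carbon path, and C9-S1 stands at 49% of its change in bond order. And the bond that breaks, O4-H4? At the transition state of the sulfur at less substituted carbon path, C8-H4 and O4-H4 are about equally far along, and at the transition state of the sulfur at less substituted carbon path, O4-H4 is less advanced than C9-S1.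

Now path two, with C9-H4 and C8-S1 as its new bonds. C9-H4 stands at 31% of its change in bond order at the transition state of the sulfur at more substituted carbon path, and C8-S1 stands at 46% of its change in bond order. And O4-H4 here? At the transition state of the sulfur at more substituted carbon path, O4-H4 and C9-H4 are about equally far along. Where do the two saddle points stand along their paths? The transition state is early in both paths.

How high is each transition state, then? Unless something else is named, an energy here is an electronic energy at ωB97M-V/def2-TZVP on geometries from B3LYP-D3(BJ)/def2-SVP in the gas phase and a barrier is counted from the separated molecules. Set side by side, from the sulfur at less substituted carbon path to the sulfur at more substituted carbon path the barrier in electronic energy above the separated molecules at ωB97M-V/def2-TZVP//B3LYP-D3(BJ)/def2-SVP in the gas phase goes down by 4.5 kcal/mol, from 13.6 kcal/mol to 9.1 kcal/mol. On that gap, the sulfur at more substituted carbon path is favoured over the sulfur at less substituted carbon path, of the paths computed.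

Where do the two transition states differ? Start with the shared part: the two paths are about the same in the share of its change in bond order that O4-H4 has made, the charge on S1, the charge on O4 and the charge on H4, all at the transition state. The alkyne carbons are the next place to look. Read them by role: the carbon taking H4 is C8 on path one and C9 on path two, and the carbon taking S1 is C9 on path one and C8 on path two. For these two atoms the calculation finds a charge of -0.19 e on C8 at the transition state of the sulfur at less substituted carbon path and a charge of -0.23 e on C9. The optimised structure of the other saddle point has a charge of -0.36 e on C9 at the transition state of the sulfur at more substituted carbon path and a charge of -0.07 e on C8.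

How do the two products compare in energy? The reaction energy in electronic energy between the separate, relaxed molecules of the two sides at ωB97M-V/def2-TZVP//B3LYP-D3(BJ)/def2-SVP in the gas phase on the sulfur at less substituted carbon path, -33.2 kcal/mol, and that on the sulfur at more substituted carbon path, -33.7 kcal/mol, are about the same. To close, how far does the gap hang on the method? The barrier in electronic energy above the separated molecules at B3LYP-D3(BJ)/def2-SVP in the gas phase on the sulfur at less substituted carbon path, 7.5 kcal/mol, is higher than that on the sulfur at more substituted carbon path, 2.7 kcal/mol.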